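Which bonds have to be made, and which broken, in `C/[N+:2]([CH2-:10])=[CH:3]/[C:1](C)=[O:7].CO[C:5]#[CH:4]>>CO[C:5]1=[CH:4][C@H:3]([C:1](C)=[O:7])[N:2](C)[CH2:10]1`?

The step drawn here, read from left to right, is a 1,3-dipolar cycloaddition of an azomethine ylide to an alkyne.

Two bonds form, C3-C4 and C10-C5, and no bond breaks.

What does the ylide bring to these bonds? Its reacting skeleton is a chain of three atoms: C3, N2 and C10. N2 carries the formal positive charge and a methyl group, and it has a double bond to C3. C10 is a methylene end with the formal negative charge. C3 bears one hydrogen and an acetyl group, attached through the carbonyl carbon C1, whose oxygen is O7.

What does the alkyne bring? Its triple bond C4-C5 joins the terminal carbon C4, which bears one hydrogen, to C5, which bears a methoxy group.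

What stands in the product? A five-membered ring holds N2, C3, C4, C5 and C10. C4-C5 is a double bond there. N2 is neutral, with three single bonds, and C3 is a stereocentre.

The structures are the gas-phase ones throughout, and a solvent model is laid on them in single-point calculations; the zero of every barrier is the separated molecules; the barriers told here are electronic energies, all at B3LYP-D3(BJ)/def2-SVP. This step's barrier is 2.7 kcal/mol in the gas phase and 5.7 kcal/mol in a conductor-like polarizable continuum model of acetonitrile: the change of medium shifts the barrier by +3.0 kcal/mol. In the class as counted, 142 steps, the median shift of the barrier is +2.6 kcal/mol; eight of ten lie between +1.8 kcal/mol and +3.2 kcal/mol; this step belongs to those counted and lies within that span. Turning to a further step of this class, to get the barrier in the conductor-like model of acetonitrile, add 2.6 kcal/mol to the one in the gas phase, plus or minus 0.8 kcal/mol, the span's greatest distance from the median; such a margin leaves the continuum model's own error aside. Taking this step as the case, 2.7 kcal/mol plus 2.6 kcal/mol is 5.3 kcal/mol, while the conductor-like model of acetonitrile gives 5.7 kcal/mol; the two lie 0.4 kcal/mol apart, inside the margin; the barrier in the gas phase, left as it is, lies 3.0 kcal/mol from the value computed in the conductor-like model of acetonitrile.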